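Start with what is drawn. In `CC(=O)[C:3](C)=[N+:5]=[N-:9]` the carbon C3 carries a methyl group and an acetyl group, and it is double-bonded to N5, which is double-bonded to the terminal N9. N5 has the formal plus charge and N9 the formal minus charge. The partner, `C[C:7]#[C:1]Br`, has the triple bond C7-C1: C7 carries a methyl group and C1 carries the bromine. Each molecule has two different ends. The three-atom unit has a carbon end and a nitrogen end, and the triple bond has a methyl end and a bromine end. Two pairings exist, and each closes a ring of five atoms from C3, N5, N9 and the two alkyne carbons.

The path called bromo-bearing carbon at nitrogen is `CC(=O)[C:3](C)=[N+:5]=[N-:9].C[C:7]#[C:1]Br>>CC(=O)[C@@:3]1(C)[N:5]=[N:9][C:1](Br)=[C:7]1C`. Here C3-C7 forms and N9-C1 forms, and the bromine ends up on the ring carbon bonded to N9, as in `CC(=O)[C@@:3]1(C)[N:5]=[N:9][C:1](Br)=[C:7]1C`. The path called bromo-bearing carbon at carbon is `CC(=O)[C:3](C)=[N+:5]=[N-:9].C[C:7]#[C:1]Br>>CC(=O)[C@:3]1(C)[N:5]=[N:9][C:7](C)=[C:1]1Br`. Here C3-C1 forms and N9-C7 forms, and the bromine ends up on the ring carbon bonded to C3, as in `CC(=O)[C@:3]1(C)[N:5]=[N:9][C:7](C)=[C:1]1Br`. In both, C3-N5 drops to a single bond and C7-C1 drops to a double bond. C3 keeps its methyl and acetyl groups in both products. The atoms are the same throughout, and the fork lies in the pairing alone.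

One would start from the frontier orbitals. The forecaster reasoned that the acetyl group on C3 would lower the orbitals of the three-atom unit, and that the alkyne's occupied orbital would pair with the empty orbital of that unit. It reasoned that the largest coefficient of this empty orbital would sit on N9. The forecaster thought that bromine would polarize the triple bond, leaving extra electron density at C7 and an electron-poor C1. It reasoned that C7 should therefore pair with N9, and that C3 would then bond to C1. The forecaster expected that the path called bromo-bearing carbon at carbon would have the lower barrier.

The level is ωB97M-V/def2-TZVP//B3LYP-D3(BJ)/def2-SVP in the gas phase and the energies are given in electronic energy, unless something else is named; a barrier is counted from the separated molecules. As for the barriers, the blind forecast that the bromo-bearing carbon at carbon path would have the lower barrier does not hold: the barrier in electronic energy above the separated molecules at ωB97M-V/def2-TZVP//B3LYP-D3(BJ)/def2-SVP in the gas phase on the bromo-bearing carbon at nitrogen path, 17.5 kcal/mol, and that on the bromo-bearing carbon at carbon path, 17.0 kcal/mol, are about the same.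

Now the transition states. In each of them the reacting atoms form a ring of five atoms, and the carbonyl of the acetyl group is s-trans to the reacting C3-N5 double bond. Bond orders are Wiberg bond orders in the IAO basis, at B3LYP-D3(BJ)/def2-SVP. Start with the pairing of C7 with C3 and C1 with N9: C3-C7 has made 26% of its change in bond order at the transition state of the bromo-bearing carbon at nitrogen path, and N9-C1 has made 26% of its change in bond order. Turn to the pairing of C1 with C3 and C7 with N9: C3-C1 has made 27% of its change in bond order at the transition state of the bromo-bearing carbon at carbon path, and N9-C7 has made 24% of its change in bond order.

Next, the gap between the two saddle points. The barrier in electronic energy above the separated molecules at ωB97M-V/def2-TZVP//B3LYP-D3(BJ)/def2-SVP in the gas phase of the bromo-bearing carbon at carbon path and that of the bromo-bearing carbon at nitrogen path lie 0.5 kcal/mol apart, which counts as about the same. The bromo-bearing carbon at carbon path and the bromo-bearing carbon at nitrogen path lie too close to name a winner.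

What sets the two transition states apart? Taking the forming bonds as a pair, the mean share of their change in bond order that the two forming bonds have made at the transition state of the bromo-bearing carbon at nitrogen path, 26%, and that at the transition state of the bromo-bearing carbon at carbon path, 25%, are about the same. Their balance comes next: the synchronicity at the transition state of the bromo-bearing carbon at nitrogen path, 1.00, is larger than that at the transition state of the bromo-bearing carbon at carbon path, 0.94. The transition state is early in both paths.

For the step as a whole, the reaction energy in electronic energy between the separate, relaxed molecules of the two sides at ωB97M-V/def2-TZVP//B3LYP-D3(BJ)/def2-SVP in the gas phase on the bromo-bearing carbon at nitrogen path, -54.6 kcal/mol, and that on the bromo-bearing carbon at carbon path, -54.8 kcal/mol, are about the same. One more pair of barriers comes from the level of the geometries: the barrier in electronic energy above the separated molecules at B3LYP-D3(BJ)/def2-SVP in the gas phase on the bromo-bearing carbon at nitrogen path, 13.9 kcal/mol, and that on the bromo-bearing carbon at carbon path, 13.3 kcal/mol, are about the same.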